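`CO[C:6](=[O:8])[N-:5][N+:7]#[C:1]c1ccc(C(F)(F)F)cc1>>CO[c:6]1[o:8][c:1](-c2ccc(C(F)(F)F)cc2)[n:7][n:5]1`

`CO[C:6](=[O:8])[N-:5][N+:7]#[C:1]c1ccc([N+](=O)[O-])cc1>>CO[c:6]1[o:8][c:1](-c2ccc([N+](=O)[O-])cc2)[n:7][n:5]1`

The pair shown is made of two reactions of a single class: from left to right as drawn, a ring closure of an N-acyl nitrile imine to a 1,3,4-oxadiazole each time.

The 4-(trifluoromethyl)phenyl member and the 4-nitrophenyl member share one reacting framework. On the left-hand side of each stands an open chain: a methoxy group on the carbonyl carbon C6, whose oxygen is O8; then N5, bearing a formal negative charge; then N7, bearing a formal positive charge; then C1, triple-bonded to N7 and carrying a para-substituted phenyl ring. On the right-hand side of each stands a five-membered ring made up of C6, O8, C1, N7 and N5, with the methoxy group on C6 and the phenyl ring on C1. The right-hand side has one bond between atoms that the left-hand side leaves unjoined: C1-O8 forms and closes the ring. No link between two atoms is gone. The other differences lie in bond multiplicity, with the ring written in alternating single and double bonds. C6-O8 drops to a single bond. N5-C6 rises to a double bond. C1-N7, triple on the left-hand side, drops to a double bond. The formal charges on N5 and N7 are gone. The one group that is changed is the substituent on the phenyl ring: a trifluoromethyl group in the 4-(trifluoromethyl)phenyl member, a nitro group in the 4-nitrophenyl member. On both sides of each reaction it stands para to the ring carbon bonded to C1, further off from the atoms whose bonds change.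

Both reaction energies are defined alike: the difference between the reactant and the product, each at its lowest located minimum, with the left-hand side subtracted; two reaction energies within 1.0 kcal/mol of each other are too close to call; otherwise the more negative one is named as the lower; neither the level nor the medium changes: each number is a reaction energy at B3LYP-D3(BJ)/def2-SVP in the gas phase; the structures of reactants and products were optimised once, at B3LYP-D3(BJ)/def2-SVP, and their harmonic frequencies come from that level too; the conditions behind a free energy are an ideal gas at 1 atm for each molecule, and 298.15 K.

In electronic energy, -24.8 kcal/mol is computed as the reaction energy of the 4-(trifluoromethyl)phenyl member, -23.1 kcal/mol as that of the 4-nitrophenyl member; the 4-(trifluoromethyl)phenyl member's reaction energy is the lower of the two, by 1.7 kcal/mol.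

The reaction energies in free energy are -21.0 kcal/mol (the 4-(trifluoromethyl)phenyl member) and -19.5 kcal/mol (the 4-nitrophenyl member): a difference of 1.5 kcal/mol, and the 4-(trifluoromethyl)phenyl member lies lower.

Run the 4-nitrophenyl member's reaction forwards and the 4-(trifluoromethyl)phenyl member's backwards, on paper: the energy of that exchange is the 4-nitrophenyl member's reaction energy less the 4-(trifluoromethyl)phenyl member's.

As the kind of energy changes, the 4-(trifluoromethyl)phenyl member's reaction energy shifts by +3.8 kcal/mol, the 4-nitrophenyl member's by +3.6 kcal/mol; the difference reads +1.7 kcal/mol in electronic energy and +1.5 kcal/mol in free energy and so changes by 0.2 kcal/mol.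

For this class the count runs over 56 pairs, which draw on 53 reactions: signs aside, the median is 3.7 kcal/mol for a reaction energy's shift and 0.3 kcal/mol for a difference's change, and 0.7 kcal/mol bounds the change in eight pairs out of ten; a lower member can be named in electronic energy in 30 pairs: in free energy the same member is lower in 29, the other in none, and the call is too close in 1; this pair was itself counted.

In the case of one more pair from this class, the difference in electronic energy serves as the estimate in free energy, to within 0.7 kcal/mol eight times out of ten; the ranking is kept in 29 of 30 ranked pairs; for a single reaction energy the median shift is 3.7 kcal/mol, two times the difference's 0.3 kcal/mol or more; the counts compare one setting with the other and give no verdict on the harmonic treatment.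

Held against that rule, this pair's difference changes by 0.2 kcal/mol, within the rule's 0.7 kcal/mol; in electronic energy as in free energy, the lower reaction energy belongs to the 4-(trifluoromethyl)phenyl member.

How often such an estimate holds was counted on some computed cases of the class; for further cases it may hold less often.

The electronic reaction energies are better taken from ωB97M-V/def2-TZVP, which on the same geometries gives -34.9 kcal/mol for the 4-(trifluoromethyl)phenyl member and -32.3 kcal/mol for the 4-nitrophenyl member.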